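`O=[C:7]1[CH:4]=[C:2](c2ccccc2)[C@H:9]1C1OCCO1>>O=[C:7]=[CH:4]/[C:2](c1ccccc1)=[CH:9]/C1OCCO1`

`O=[C:7]1[CH:4]=[C:2](c2ccccc2)[C@H:9]1Cl>>O=[C:7]=[CH:4]/[C:2](c1ccccc1)=[CH:9]/Cl`

Read from left to right, both reactions drawn here are of one class: each is an electrocyclic ring opening of a cyclobutenone to a vinylketene.

The 1,3-dioxolan-2-yl member and the chloro member share their whole reacting frame. Each reactant is a four-membered carbon ring that holds a ketone carbonyl and one double bond. Going round the ring, C7 carries the carbonyl oxygen; C4 bears a hydrogen and is double-bonded to C2; C2 carries a phenyl group; C9 bears a hydrogen and the group that varies, and it closes the ring back to C7. One bond breaks in each reaction: C7-C9. No new bond forms between atoms that were apart, and the remaining changes concern bonds already present. As drawn, C7-C4 rises to a double bond, C2-C9 rises to a double bond, and C4-C2 drops to a single bond.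

The one change between the members is the group on C9. In the 1,3-dioxolan-2-yl member it is a saturated five-membered ring with two oxygen atoms, joined through the carbon that stands between those oxygens. In the chloro member it is a single chlorine atom. In each case the group sits directly on a reacting atom: C9 is one end of the breaking bond. Each product is an open chain: the oxygen, C7 and C4 make up the ketene unit, C4 is singly bonded to C2, and C2-C9 is an alkene bearing the phenyl group on C2 and the varied group on C9.

For either member a barrier is the height above the reactant at its lowest located minimum; all barriers here are electronic energies in the gas phase; no structure is optimised anew for either level: the geometries are those of B3LYP-D3(BJ)/def2-SVP; which barrier is the lower is said only for gaps over 1.0 kcal/mol.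

The 1,3-dioxolan-2-yl member comes to a barrier of 27.9 kcal/mol at M06-2X/def2-TZVP, the chloro member to one of 25.5 kcal/mol; the gap is 2.4 kcal/mol, and the lower barrier is the chloro member's.

At ωB97M-V/def2-TZVP the barrier is 28.6 kcal/mol for the 1,3-dioxolan-2-yl member and 26.3 kcal/mol for the chloro member; the gap is 2.3 kcal/mol, and the lower barrier is the chloro member's.

The 1,3-dioxolan-2-yl member's barrier moves by +0.7 kcal/mol from M06-2X/def2-TZVP to ωB97M-V/def2-TZVP, the chloro member's by +0.8 kcal/mol; the gap between the two, counted as the chloro member's barrier less the 1,3-dioxolan-2-yl member's, changes from -2.4 kcal/mol to -2.3 kcal/mol, by 0.1 kcal/mol.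

Taking the counted pairs of the class together, 350 pairs of 307 reactions, the same change of level moves a barrier by 0.8 kcal/mol in the median and a pair's gap by 0.2 kcal/mol, sizes without sign; eight of ten gaps move by 0.4 kcal/mol or less; the order that is called at M06-2X/def2-TZVP, in 223 pairs, stands at ωB97M-V/def2-TZVP in 205, is turned round in none and is too close to call in 18; this pair is one of those counted.

As for a further pair of this class, take the gap at M06-2X/def2-TZVP as the estimate of the gap at ωB97M-V/def2-TZVP, usually to within 0.4 kcal/mol; a barrier by itself moves by 0.8 kcal/mol in the median, at least twice as far as a gap (0.2 kcal/mol); none of these numbers says how accurate either level is.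

Here the gap moves by 0.1 kcal/mol and so lies within the 0.4 kcal/mol that eight of ten keep; the chloro member has the lower barrier at M06-2X/def2-TZVP and at ωB97M-V/def2-TZVP alike: the order holds.

How often such an estimate holds was counted on some computed cases of the class; for further cases it may hold less often.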